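`C[C:2]#[N+:3][CH2-:6].C/[CH:1]=[CH:4]\OC(F)(F)F>>C[C:2]1=[N:3][CH2:6][C@H:4](OC(F)(F)F)[C@@H:1]1C`

`C[C:2]#[N+:3][CH2-:6].C/[CH:1]=[CH:4]\C(F)(F)F>>C[C:2]1=[N:3][CH2:6][C@H:4](C(F)(F)F)[C@@H:1]1C`

The pair shown is made of two reactions of a single class: each time, from left to right as drawn, a 1,3-dipolar cycloaddition of a nitrile ylide to an alkene.

On the left-hand side of both reactions stands the same nitrile ylide, a chain of C2, N3 and C6 with a methyl group on C2, a formal positive charge on N3 and a formal negative charge on the methylene end C6. Beside it stands an alkene with the double bond C1-C4 and a methyl group on C1. The right-hand side of each reaction is a single molecule with a five-membered ring of C2, N3, C6, C4 and C1. Two bonds are new on that side: C2-C1 forms and C6-C4 forms. No bond of the drawing breaks. C1-C4 drops to a single bond, the carbon-nitrogen triple bond of the ylide appears as a carbon-nitrogen double bond in the ring, and the formal charges are gone. The one group that is changed stands on C4. In the trifluoromethoxy member, C4 carries the trifluoromethoxy group through its oxygen atom; in the trifluoromethyl member, C4 carries the trifluoromethyl group through its carbon atom. On the left-hand side the group is attached directly to an atom of the alkene double bond; on the right-hand side it is attached directly to the ring atom C4, which holds the new bond C6-C4.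

Which member has the lower, that is the more negative, reaction energy is said only for differences above 1.0 kcal/mol; the structures of reactants and products were optimised once, at B3LYP-D3(BJ)/def2-SVP, and both levels use them; only the level changes; the reaction energies stay electronic and in the gas phase; a reaction energy is, for both members, the difference between the separate, relaxed molecules of the two sides, left-hand side subtracted from right-hand side. At B3LYP/def2-SVP the reaction energy of the trifluoromethoxy member is -64.2 kcal/mol and that of the trifluoromethyl member -66.2 kcal/mol: the trifluoromethyl member is lower in reaction energy by 2.0 kcal/mol. The reaction energies at B3LYP-D3(BJ)/def2-SVP are -71.8 kcal/mol (the trifluoromethoxy member) and -74.1 kcal/mol (the trifluoromethyl member): the trifluoromethyl member is lower in reaction energy by 2.3 kcal/mol. The difference, the trifluoromethyl member's reaction energy less the trifluoromethoxy member's, is what a formal exchange would cost or give: the trifluoromethyl member's reaction forwards together with the trifluoromethoxy member's backwards. On going from B3LYP/def2-SVP to B3LYP-D3(BJ)/def2-SVP the reaction energy of the trifluoromethoxy member shifts by -7.6 kcal/mol, the one of the trifluoromethyl member by -7.9 kcal/mol; the difference reads -2.0 kcal/mol at B3LYP/def2-SVP and -2.3 kcal/mol at B3LYP-D3(BJ)/def2-SVP and so changes by 0.3 kcal/mol. For 328 counted pairs from 315 reactions of the class, one reaction energy shifts by 7.4 kcal/mol and a pair's difference by 0.7 kcal/mol (median sizes); in eight pairs out of ten the difference changes by 1.3 kcal/mol at most; for the 192 pairs that can be ranked at B3LYP/def2-SVP, the ranking at B3LYP-D3(BJ)/def2-SVP is the same in 170, reversed in 2 and too close to call in 20; this pair was itself counted for the class. Looking ahead to the next pair of this class, the difference at B3LYP/def2-SVP is kept as the estimate at B3LYP-D3(BJ)/def2-SVP, with 1.3 kcal/mol either way covering eight cases out of ten; the lower member stays the lower in 170 of 192 pairs that can be ranked; for a single reaction energy the median shift is 7.4 kcal/mol: at least twice a difference's 0.7 kcal/mol; what is measured is the change of level, not the error of either level. In this pair the difference changes by 0.3 kcal/mol, within the rule's 1.3 kcal/mol; at B3LYP/def2-SVP as at B3LYP-D3(BJ)/def2-SVP, the lower reaction energy belongs to the trifluoromethyl member.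

How often such an estimate holds was counted on some computed cases of the class; for further cases it may hold less often.

B3LYP-D3(BJ)/def2-SVP puts the reaction energies too high: on the same geometries ωB97M-V/def2-TZVP gives -78.8 kcal/mol for the trifluoromethoxy member and -80.0 kcal/mol for the trifluoromethyl member.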